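`C[Si](C)(C)Oc1cc[c:5](-[c:3]2[n:7][o:9][c:1](=O)[o:2]2)cc1>>C[Si](C)(C)Oc1cc[c:5]([N:7]=[C:3]=[O:2])cc1.O=[C:1]=[O:9]`

`O=[c:1]1[o:9][n:7][c:3](-[c:5]2ccc(C(F)F)cc2)[o:2]1>>O=[C:1]=[O:9].FC(F)c1cc[c:5]([N:7]=[C:3]=[O:2])cc1`

The two reactions drawn here belong to one class: read from left to right, each is a loss of carbon dioxide from a dioxazolone to an isocyanate (the Lossen type).

Both the trimethylsiloxy member and the difluoromethyl member share one reacting core: a five-membered ring made of C3, N7, O9, C1 and O2, with a carbonyl oxygen on C1 and a benzene ring joined through its carbon C5 to C3. Going round the five-membered ring, C3 is bonded to N7, N7 to O9, O9 to C1, C1 to O2, and O2 back to C3. The bond changes as drawn are the same in both reactions. One new bond forms, C5-N7. Three bonds break: C5-C3, N7-O9 and C1-O2. C3-O2 rises to a double bond, and O9-C1 rises to a double bond. The five-membered ring is gone in the products. C1 leaves with O9 and its carbonyl oxygen as carbon dioxide. N7, C3 and O2 remain on the benzene ring as an isocyanate chain, attached through N7 to C5. The one group that differs stands on the benzene carbon opposite C5, three ring bonds from it, on neither a reacting atom nor an atom next to one. In the trimethylsiloxy member that carbon bears an oxygen, which carries a silicon with three methyl groups. In the difluoromethyl member it bears a carbon with two fluorines and one hydrogen. Each group appears unchanged in its isocyanate.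

The geometries come from the gas phase for both media; electronic energy and the level B3LYP-D3(BJ)/def2-SVP apply to every barrier here; a gap is called only where it is larger than 1.0 kcal/mol; the two barriers have the same kind of zero: the reactant at its lowest located minimum.

In the gas phase, the trimethylsiloxy member has a barrier of 41.3 kcal/mol and the difluoromethyl member one of 42.4 kcal/mol; the gap is 1.1 kcal/mol, and the lower barrier is the trimethylsiloxy member's.

The barriers in a conductor-like polarizable continuum model of acetonitrile are 39.5 kcal/mol for the trimethylsiloxy member and 42.1 kcal/mol for the difluoromethyl member: the trimethylsiloxy member has the lower barrier, by 2.6 kcal/mol.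

Between the gas phase and the conductor-like model of acetonitrile the two barriers move by -1.8 kcal/mol (the trimethylsiloxy member) and -0.3 kcal/mol (the difluoromethyl member); taken as the difluoromethyl member's barrier less the trimethylsiloxy member's, the gap is +1.1 kcal/mol in the gas phase and +2.6 kcal/mol in the conductor-like model of acetonitrile, a move of 1.5 kcal/mol.

Over 269 counted pairs, made of 190 reactions of this class, 0.7 kcal/mol is the median size of a barrier's move and 0.4 kcal/mol that of a gap's; eight of ten gaps move by 0.9 kcal/mol or less; where the gap is called in the gas phase, in 63 pairs, the order holds in the conductor-like model of acetonitrile in 51, turns in none and is too close to call in 12; the count takes in this pair too.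

Should a further pair of this class come up, the gap in the conductor-like model of acetonitrile is usually found within 0.9 kcal/mol of the gap in the gas phase; a single barrier moves further, though by less than twice as much: 0.7 kcal/mol in the median against 0.4 kcal/mol; how true the continuum model is lies outside these numbers.

This pair's own move of the gap, 1.5 kcal/mol, lies beyond the 0.9 kcal/mol that covers eight cases of ten; the pair's order holds: the trimethylsiloxy member has the lower barrier in the gas phase and in the conductor-like model of acetonitrile.

How often such an estimate holds was counted on some computed cases of the class; for further cases it may hold less often.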